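`Fc1c(F)c(F)c([C:5]([CH:10]=[C:1]=[O:4])=[O:7])c(F)c1F.[CH2:9]=[O:8]>>Fc1c(F)c(F)c([C:5]2=[CH:10][C:1](=[O:4])[O:8][CH2:9][O:7]2)c(F)c1F`

`FC(F)(F)[C:5]([CH:10]=[C:1]=[O:4])=[O:7].[CH2:9]=[O:8]>>FC(F)(F)[C:5]1=[CH:10][C:1](=[O:4])[O:8][CH2:9][O:7]1`

One class holds both reactions shown: taken from left to right as drawn, either one is a [4+2] cycloaddition of an alpha-oxoketene with a carbonyl compound to a 1,3-dioxin-4-one.

One group changes between the two reactions: C5 bears a pentafluorophenyl group in the pentafluorophenyl member and a trifluoromethyl group in the trifluoromethyl member. Left-hand side of each, two separate molecules: the alpha-oxoketene and the carbonyl compound, formaldehyde in both members, with C9 double-bonded to O8. In the alpha-oxoketene, C5 is a carbonyl carbon, double-bonded to O7 and joined to C10, and C10 is double-bonded to the ketene carbon C1, which carries O4. Right-hand side, one molecule with a six-membered ring. The ring runs through C5, C10, C1, O8, C9 and O7.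

The bond changes are the same in both members. Two new bonds close the ring: O7-C9 and C1-O8. C5-C10 rises to a double bond. O7-C5 drops to a single bond, as do C10-C1 and C9-O8. Note for later: nothing is lost outright, since every pair of atoms bonded on the left is still bonded on the right.

The changed group sits directly on C5 on both sides, an atom whose bonds change. It is joined through a ring carbon in the pentafluorophenyl member and through the carbon bearing the three fluorines in the trifluoromethyl member. On the left C5 is the carbonyl carbon; on the right it is the ring carbon between O7 and C10. O7, one end of the new bond O7-C9, is bonded to C5, and C1, one end of C1-O8, is bonded to C10.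

One definition serves both members: right-hand side less left-hand side, taken between the separate, relaxed molecules of the two sides; the same structures, those optimised at B3LYP-D3(BJ)/def2-SVP, are used at both levels; two reaction energies within 1.0 kcal/mol of each other are too close to call; otherwise the more negative one is named as the lower; the four reaction energies are electronic energies, computed for the gas phase.

For the reaction energy at B3LYP-D3(BJ)/def2-SVP the calculation returns -36.5 kcal/mol for the pentafluorophenyl member and -35.2 kcal/mol for the trifluoromethyl member, so that the pentafluorophenyl member lies 1.3 kcal/mol lower.

The pentafluorophenyl member's reaction energy at ωB97M-V/def2-TZVP amounts to -35.0 kcal/mol, the trifluoromethyl member's to -34.1 kcal/mol, 0.9 kcal/mol from each other: no lower member is named.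

The difference, the trifluoromethyl member's reaction energy less the pentafluorophenyl member's, is what a formal exchange would cost or give: the trifluoromethyl member's reaction forwards together with the pentafluorophenyl member's backwards.

The step from B3LYP-D3(BJ)/def2-SVP to ωB97M-V/def2-TZVP changes the reaction energy of the pentafluorophenyl member by +1.5 kcal/mol and that of the trifluoromethyl member by +1.1 kcal/mol: the difference goes from +1.3 kcal/mol to +0.9 kcal/mol, a change of 0.4 kcal/mol.

From 468 reactions of this class 824 pairs were formed and counted: 0.6 kcal/mol is the median size of a difference's change, 1.3 kcal/mol that of a reaction energy's shift; in eight pairs out of ten the change is 1.4 kcal/mol or less; a lower member can be named at B3LYP-D3(BJ)/def2-SVP in 551 pairs: at ωB97M-V/def2-TZVP the same member is lower in 472, the other in 1, and the call is too close in 78; this pair is part of that count.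

For one more pair from the class, no correction is applied: the difference at B3LYP-D3(BJ)/def2-SVP is taken over at ωB97M-V/def2-TZVP, and eight times out of ten that misses by 1.4 kcal/mol or less; the lower member stays the lower in 472 of 551 pairs that can be ranked; single reaction energies are shifted at least twice as much, 1.3 kcal/mol against 0.6 kcal/mol in the median; agreement between the two settings is counted; the accuracy of either level is a separate matter.

This pair's own difference changes by 0.4 kcal/mol between the two settings, within the rule's 1.4 kcal/mol; the pentafluorophenyl member lies lower at B3LYP-D3(BJ)/def2-SVP, while at ωB97M-V/def2-TZVP no lower member can be named.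

How often such an estimate holds was counted on some computed cases of the class; for further cases it may hold less often.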